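Which bonds have to be made? In `CC(C)[N:2]=[N+:9]=[N-:1].C1COC([C:8]#[N:6])O1>>CC(C)[n:2]1[n:9][n:1][n:6][c:8]1C1OCCO1` they are N2-C8 and N1-N6, both new. As drawn, from left to right, this step is a 1,3-dipolar cycloaddition of an organic azide to a cyano group. Which bonds have to go? As drawn, none does: N2-N9, N9-N1 and C8-N6 stand in the product as well, as bonds of the new ring. The isopropyl group sits on N2, and C8 carries a five-membered ring holding two oxygen atoms. The new bonds tie the two ends of the azide chain, N2 and N1, to the two atoms of the cyano group, C8 and N6. At the transition state the reacting atoms form a ring of five atoms.

So far this is bookkeeping. What has to be known next is how high the saddle point stands, and high above what. Any figure for the barrier needs a stated starting point and a stated level before a sceptic can use it. Does the answer change when the zero moves? Does it change when the level does?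

The convention has to come first: unless something else is named, an energy here is an electronic energy at ωB97M-V/def2-TZVP on geometries from B3LYP-D3(BJ)/def2-SVP in the gas phase and a barrier is counted from the separated molecules. On that footing the saddle point carries a 20.9 kcal/mol barrier at ωB97M-V/def2-TZVP//B3LYP-D3(BJ)/def2-SVP in the gas phase, in electronic energy, above the separated molecules.

But separated molecules are one starting point. The two partners also form a complex at the reactant end of the path, a minimum of its own. What does the climb look like from there? The calculation returns a 26.3 kcal/mol barrier at ωB97M-V/def2-TZVP//B3LYP-D3(BJ)/def2-SVP in the gas phase, in electronic energy, above the complex of the two partners.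

How far apart do the two zeros lie on the level that made the geometries? Counted from the complex of the two partners the barrier in electronic energy at B3LYP-D3(BJ)/def2-SVP in the gas phase is 7.4 kcal/mol higher than counted from the separated molecules. The depth of the complex is no sharp number here: in a double-zeta basis close partners borrow each other's basis functions, and that lowers both the complex and the transition state by a few kcal/mol against the separated molecules.

Now hold the geometries still and change the level. What does the same saddle point give then? Side by side, the barrier in electronic energy above the separated molecules in the gas phase, always with the saddle point and the minima on both sides as optimised at B3LYP-D3(BJ)/def2-SVP, comes to 14.9 kcal/mol at B3LYP-D3(BJ)/def2-SVP, 20.6 kcal/mol at ωB97X-D/6-311+G(d,p), 17.8 kcal/mol at ωB97X-D/def2-SVP, 23.4 kcal/mol at ωB97X-D/def2-TZVP and 20.9 kcal/mol at ωB97M-V/def2-TZVP.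

How far does each of the three related entries stand from the reference? With B3LYP-D3(BJ)/def2-SVP as the reference, ωB97X-D/def2-SVP//B3LYP-D3(BJ)/def2-SVP gives a barrier, counted from the separated molecules, that is 2.9 kcal/mol higher, in electronic energy in the gas phase. Next, with B3LYP-D3(BJ)/def2-SVP as the reference, ωB97X-D/6-311+G(d,p)//B3LYP-D3(BJ)/def2-SVP gives a barrier, counted from the separated molecules, that is 5.7 kcal/mol higher, in electronic energy in the gas phase. And for the third, with B3LYP-D3(BJ)/def2-SVP as the reference, ωB97X-D/def2-TZVP//B3LYP-D3(BJ)/def2-SVP gives a barrier, counted from the separated molecules, that is 8.5 kcal/mol higher, in electronic energy in the gas phase.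

One question remains: where does the step lead? The ring of `CC(C)[n:2]1[n:9][n:1][n:6][c:8]1C1OCCO1` is closed at that end, with N2, N9, N1, N6 and C8 as its five atoms. The step ends with a reaction energy of -31.4 kcal/mol at ωB97M-V/def2-TZVP//B3LYP-D3(BJ)/def2-SVP in the gas phase, in electronic energy, between the minima at the two ends of the path. The same path shows a reaction energy of -29.0 kcal/mol at B3LYP-D3(BJ)/def2-SVP in the gas phase, in electronic energy, between the minima at the two ends of the path.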